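Looking at `N/[N:1]=[C:3](\O)[NH:6][CH:2]=O` and `[H]/[N:6]=[C:3](\O)[N:1](N)[CH:2]=O` side by side, the forecaster thought at once of an acyl transfer within one molecule. The formyl carbon C2 leaves N6 and ends up on N1. Let us keep the drawn changes on the board. C2-N1 forms. N6-C2 breaks. The two nitrogens are both bonded to C3, which keeps its hydroxyl group on both sides of the arrow, and N1 carries the terminal amino group throughout.

The forecaster reasoned that C2 would have to bridge the two nitrogens across C3 in a cyclic arrangement of four atoms. It reasoned that N1 should be a moderate nucleophile toward C2, and that the amino and hydroxyl groups would help the attack. To the forecaster the two halves of the event were alike in kind, one nitrogen taking the formyl group and one giving it up. The forecaster concluded that the transition state should be central. The two partial bonds to C2 were expected to be stretched beyond ordinary single bonds and close to each other in length, and the forecaster guessed the forming one to be slightly the shorter. On the energy, the forecaster argued that a small cyclic shift of this sort should cost a good deal, and that the two donor groups would take something off that cost.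

Now we turn to what the optimised structures have. The reacting atoms form a ring of four atoms at the saddle point, and the mode that carries us across it has a single imaginary frequency of 303i cm-1. We start with the bond that is being made, where the geometry has C2-N1 measuring 1.79 Å at the transition state, on its way to C2-N1 measuring 1.39 Å at the product end of the path. For this distance, the blind forecast of 1.64 Å for C2-N1 at the transition state is 0.15 Å shorter than the calculated value and counts as a hit. The bond that is being given up begins as N6-C2 measuring 1.35 Å at the reactant end of the path, and at the saddle point we find N6-C2 measuring 1.66 Å at the transition state. The forecast of 1.66 Å for N6-C2 is exactly the calculated value and counts as a hit. The guess that the forming bond would be slightly the shorter does not hold, however: C2-N1 is the longer of the two at the saddle point.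

Lengths are one ruler, and bond orders are the other one we want on the board. A word on definitions here: bond orders are Wiberg bond orders in the IAO basis and charges are IAO charges, at B3LYP-D3(BJ)/def2-SVP. On that ruler, C2-N1 stands at 44% of its change in bond order at the transition state, and N6-C2 stands at 49% of its change in bond order. The calculation also assigns a synchronicity of 0.95 at the transition state, and the path has a single stage. As to where the saddle point sits along the path, the blind forecast that the transition state would be central holds: the saddle point is central.

What remains is the height. For the convention, energies are given in electronic energy at ωB97M-V/def2-TZVP//B3LYP-D3(BJ)/def2-SVP in the gas phase, unless something else is named, and a barrier is counted from the minimum at the reactant end of the path. The two ends of the path are separated by a reaction energy of 7.0 kcal/mol in electronic energy between the minima at the two ends of the path at ωB97M-V/def2-TZVP//B3LYP-D3(BJ)/def2-SVP in the gas phase. Across the three functionals, the barrier in electronic energy above the minimum at the reactant end of the path in the gas phase, always with the saddle point and the minima on both sides as optimised at B3LYP-D3(BJ)/def2-SVP, comes to 49.6 kcal/mol at B3LYP-D3(BJ)/def2-SVP, 47.9 kcal/mol at M06-2X/def2-TZVP and 46.2 kcal/mol at ωB97M-V/def2-TZVP. Concerning that final value, the blind forecast of 38.0 kcal/mol for the barrier in electronic energy above the minimum at the reactant end of the path at ωB97M-V/def2-TZVP//B3LYP-D3(BJ)/def2-SVP in the gas phase lies 8.2 kcal/mol under the calculated value.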